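What does this step do to its atoms, and what barrier belongs to it?

Start with what sits on the reacting atoms in `CC(=O)c1ccc([C-:7]([CH:1]=[CH2:3])[N+:4](C)=[CH2:9])cc1>>CC(=O)c1ccc([C:7]2=[CH:1][CH2:3][CH2:9][N:4]2C)cc1`. On the left, C7 carries the formal negative charge and three groups: a benzene ring with an acetyl group at the position opposite C7, a vinyl group made of C1 and C3, and the nitrogen N4. N4 carries the formal positive charge, a methyl group and a double bond to the methylene carbon C9. As drawn, from left to right, this step is a 1,5-electrocyclisation of a C-vinyl azomethine ylide.

Now walk along the chain of five atoms: C3, C1, C7, N4, C9. Each end of this chain is a methylene carbon, and the new bond joins these two ends: C9-C3 forms. The double bond C1-C3 drops to a single bond. The double bond N4-C9 drops to a single bond as well. C7-C1 rises to a double bond. The product on the right carries no formal charge on any atom. Its ring has five members, four carbons and one nitrogen, and holds one carbon-carbon double bond. In the product, C7 is the doubly bonded ring carbon next to N4, C1 holds one hydrogen, and C3 and C9 are neighbouring methylene carbons.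

Nothing was optimised in a solvent model: the gas-phase geometries are kept, and the energy in such a model is computed on them as they are; a barrier is counted from the reactant at its lowest located minimum; the level is B3LYP-D3(BJ)/def2-SVP throughout, and the kind of energy is electronic. For this step a barrier of 11.5 kcal/mol in a conductor-like polarizable continuum model of acetonitrile stands beside one of 11.0 kcal/mol in the SMD (solvation model based on density) continuum model of acetonitrile: a change of -0.5 kcal/mol. Among the steps counted for the class, 169 in all, this change of model moves the barrier by -0.5 kcal/mol in the median; -0.6 kcal/mol to -0.3 kcal/mol covers eight of ten steps; this step is one of the counted; it lies within that span. If a further step of this class is in question, take 0.5 kcal/mol off its barrier in the conductor-like model of acetonitrile to estimate the one in the SMD model of acetonitrile, plus or minus 0.2 kcal/mol, the farthest that the span runs from its median; the margin is as wide as the shift scatters in the class and says nothing of a model's accuracy. For the step at hand, 11.5 kcal/mol less 0.5 kcal/mol gives 11.0 kcal/mol, the very value computed in the SMD model of acetonitrile, to the tenth; with nothing taken off the gap would be 0.5 kcal/mol.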